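Here is all the forecaster had to go on, so read it slowly with me: `C1CC1/[CH:1]=[S+:6]/[O-:9].C[C:7]#[C:4]Br>>C[C:7]1=[C:4](Br)[C@@H:1](C2CC2)[S:6][O:9]1`. The forecaster thought of the molecule on the left as a dipole that should add its ends, C1 and O9, across the triple bond.

The step drawn here, read from left to right, is a 1,3-dipolar cycloaddition of a sulfine (a thiocarbonyl oxide) to an alkyne. Partner A is `[O-:9]/[S+:6]=[CH:1]/C1CC1`, which bears C1, S6 and O9, and partner B is `C[C:7]#[C:4]Br`, which bears C4 and C7.

What can you read off the drawing? C1 carries the cyclopropyl group, C4 carries the bromine and C7 carries the methyl group. Two bonds form, C1-C4 and O9-C7. Walk around the product and you pass C1, S6, O9, C7 and C4 before you are back at C1, a ring of five atoms. C1-S6 is double on the left and single on the right, and C4-C7 is triple on the left and double on the right.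

What should the two ends of the dipole do? The forecaster reasoned that C1 should be the nucleophilic end and that O9 should be a poor bond-former toward an alkyne carbon. It also expected the bromine to polarize the triple bond, so that C4 would accept electron density from C1 readily. The forecaster concluded that C1-C4 should be clearly shorter than O9-C7 at the transition state.

And how high should the barrier be? The forecaster argued that alkynes should be less reactive than alkenes because the in-plane pi bond must distort. It judged that this dipole was not strongly activated. The forecaster guessed a single figure for the barrier above the complex of the two partners.

Where on the path should the saddle point sit? The forecaster reasoned that a strongly exothermic cycloaddition should have a central transition state. It guessed one length for each forming bond to go with that.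

Now you leave the forecast and open the calculation. One convention comes first: what follows is electronic energy at ωB97M-V/def2-TZVP on geometries from B3LYP-D3(BJ)/def2-SVP in the gas phase wherever nothing else is named, with each barrier counted from the complex of the two partners.

So how high is the saddle point? Keeping the structures of the saddle point and of the minima on both sides as B3LYP-D3(BJ)/def2-SVP gave them, the barrier in electronic energy above the complex of the two partners in the gas phase is 17.8 kcal/mol at B3LYP-D3(BJ)/def2-SVP, 22.6 kcal/mol at B3LYP-D3(BJ)/def2-TZVP, 19.5 kcal/mol at M06-2X/6-31G(d), 25.3 kcal/mol at M06-2X/def2-TZVP and 24.8 kcal/mol at ωB97M-V/def2-TZVP.

The blind forecast of 22.0 kcal/mol for the barrier in electronic energy above the complex of the two partners at ωB97M-V/def2-TZVP//B3LYP-D3(BJ)/def2-SVP in the gas phase was 2.8 kcal/mol too low.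

The whole path, from one minimum to the other, shows a reaction energy in electronic energy between the minima at the two ends of the path at ωB97M-V/def2-TZVP//B3LYP-D3(BJ)/def2-SVP in the gas phase that comes to -53.8 kcal/mol.

Which partner pays the bigger price for bending? The electronic distortion energy of partner B at B3LYP-D3(BJ)/def2-SVP in the gas phase, 13.1 kcal/mol, is larger than that of partner A, 11.0 kcal/mol. Against those two costs stands an electronic interaction energy of -13.6 kcal/mol between the two distorted partners at the transition state at B3LYP-D3(BJ)/def2-SVP in the gas phase.

What kind of path is this? Along the path the bonds change in one stage.

Now look at the new bonds in the saddle point itself. The optimised structure has C1-C4 at 2.29 Å at the transition state.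

The forecast of 2.20 Å for C1-C4 was 0.09 Å too short, which counts as a hit.

The second new bond comes next, and the saddle point shows O9-C7 at 2.19 Å.

The forecast of 2.40 Å for O9-C7 was 0.21 Å too long. The guess that C1-C4 would be clearly shorter than O9-C7 does not hold: O9-C7 is the shorter bond at the saddle point.

Compare the closed ring, with C1-C4 at 1.51 Å at the product end of the path and O9-C7 at 1.36 Å.

How far have the bonds come at the saddle point? You need one definition for that: the bond orders are of Wiberg's kind, in the IAO basis and the charges are IAO charges, at B3LYP-D3(BJ)/def2-SVP. The bond order of C1-C4 at the transition state, 0.30, and that of O9-C7, 0.26, are about the same. The bonds of the two partners stand at C1-S6 with a bond order of 1.34 at the transition state, C4-C7 with a bond order of 2.42 and O9-S6 with a bond order of 1.15. Measured along the path, C1-C4 has made 30% of its change in bond order, and O9-C7 has made 25% of its change in bond order. The two forming bonds have made 27% of their change in bond order on average, and the calculation reports a synchronicity of 0.90 at the transition state.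

On the position of the saddle point along the path, the blind forecast that the transition state would be central does not hold: this is an early transition state.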